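What sits on the reacting atoms? The step as drawn is `C[C:6]([CH:5]=[CH2:3])=[CH2:2].C/[N:8]=[CH:7]/C1OCCO1>>C[C:6]1=[CH:5][CH2:3][C@H:7](C2OCCO2)[N:8](C)[CH2:2]1`. In the first molecule, C2 and C3 are methylene ends. C6, next to C2, carries a methyl group, and C5, next to C3, carries a hydrogen. In the second molecule, N8 carries a methyl group and C7 carries a five-membered ring with two oxygen atoms. Comparing the two sides shows what has to happen. Two bonds form: C3-C7 and C2-N8. C7-N8 drops to a single bond, C3-C5 drops to a single bond, C6-C2 drops to a single bond, and C5-C6 rises to a double bond. The product is a six-membered ring running through C6, C5, C3, C7, N8 and C2.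

As drawn, from left to right, this step is a hetero-Diels-Alder reaction of a diene with a heterodienophile.

Where do the structures behind any number come from? The saddle point and the minima on both sides were optimised at B3LYP-D3(BJ)/def2-SVP in the gas phase. At the saddle point the reacting atoms form a ring of six atoms, and its shape is exo. Every other level named below is a single point on those geometries. A careful reader now has two questions. How high is the barrier at each level? And how far does the number differ from one level to the next?

Energies are given in electronic energy at B3LYP-D3(BJ)/def2-SVP in the gas phase and a barrier is counted from the separated molecules, unless something else is named. The starting figure is a barrier of 14.5 kcal/mol at B3LYP-D3(BJ)/def2-SVP in the gas phase, in electronic energy, above the separated molecules. One single point on these structures brings a barrier of 12.7 kcal/mol at PBE0-D3(BJ)/def2-SVP//B3LYP-D3(BJ)/def2-SVP in the gas phase, in electronic energy, above the separated molecules. A second brings a barrier of 18.3 kcal/mol at ωB97X-D/def2-SVP//B3LYP-D3(BJ)/def2-SVP in the gas phase, in electronic energy, above the separated molecules. A third brings a barrier of 16.3 kcal/mol at M06-2X/6-31G(d)//B3LYP-D3(BJ)/def2-SVP in the gas phase, in electronic energy, above the separated molecules.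

What of the two ends of the step, which need checking in the same way? The optimised minima come with a -36.8 kcal/mol reaction energy at B3LYP-D3(BJ)/def2-SVP in the gas phase, in electronic energy, between the separate, relaxed molecules of the two sides. The first single point yields a -46.6 kcal/mol reaction energy at PBE0-D3(BJ)/def2-SVP//B3LYP-D3(BJ)/def2-SVP in the gas phase, in electronic energy, between the separate, relaxed molecules of the two sides. The second yields a -44.2 kcal/mol reaction energy at ωB97X-D/def2-SVP//B3LYP-D3(BJ)/def2-SVP in the gas phase, in electronic energy, between the separate, relaxed molecules of the two sides. The third yields a -41.1 kcal/mol reaction energy at M06-2X/6-31G(d)//B3LYP-D3(BJ)/def2-SVP in the gas phase, in electronic energy, between the separate, relaxed molecules of the two sides.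

Back to the barrier: how large is each shift, level by level, in the same order? Set against B3LYP-D3(BJ)/def2-SVP, PBE0-D3(BJ)/def2-SVP//B3LYP-D3(BJ)/def2-SVP lowers the barrier, counted from the separated molecules, by 1.8 kcal/mol; both barriers are in electronic energy in the gas phase. Next, set against B3LYP-D3(BJ)/def2-SVP, ωB97X-D/def2-SVP//B3LYP-D3(BJ)/def2-SVP raises the barrier, counted from the separated molecules, by 3.8 kcal/mol; both barriers are in electronic energy in the gas phase. Finally, set against B3LYP-D3(BJ)/def2-SVP, M06-2X/6-31G(d)//B3LYP-D3(BJ)/def2-SVP raises the barrier, counted from the separated molecules, by 1.8 kcal/mol; both barriers are in electronic energy in the gas phase.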